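Right, take this one slowly with me, and keep the drawings in front of you. In `C[S:3]c1ccc(Cl)cc1` the sulfur S3 carries two groups: a methyl group and a benzene ring with a chlorine in the para position. In `C[C:9](=[O:5])[O:4][OH:8]` the carbon C9 carries a methyl group, a double bond to O5 and a single bond to O4. O4 is bonded to O8, and O8 carries the hydrogen H8. So you have a chain of two oxygens next to a carbonyl group, with a hydrogen at its end.

What has to happen? Look at the products, `C[S@:3](c1ccc(Cl)cc1)=[O:8]` and `C[C:9]([OH:5])=[O:4]`. O8 now sits on the sulfur, and the former H8 sits on O5. Two bonds form, S3-O8 and H8-O5. Two bonds break, O8-H8 and O8-O4. At the carbon, O4-C9 rises to a double bond and C9-O5 drops to a single bond. Count the atoms in those four forming and breaking bonds, and you see that O8 stands in three of them.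

Now, what stays open? Where along the path does the transition state lie? How high is the climb? Do the bonds change together or one after the other? You cannot read those off a drawing, so let us walk the path from the reactant end.

We need two conventions for that walk. For the energies, unless something else is named, an energy here is an electronic energy at B3LYP-D3(BJ)/def2-SVP in the gas phase, and a barrier is counted from the complex of the two partners. For the bonds, by bond order is meant the Wiberg bond order in the IAO basis.

Begin at the reactant end, and look at the sulfur and O8, then at the hydrogen on O8 and at the link between the two oxygens. 1% into the stretch of the path in which the bonds change, the electronic energy at B3LYP-D3(BJ)/def2-SVP in the gas phase stands at 10.2 kcal/mol above the complex of the two partners; S3-O8 is 2.55 Å long (bond order 0.08), H8-O5 is 1.78 Å long (0.09), O8-H8 is 0.99 Å long (0.75), O8-O4 is 1.47 Å long (0.90).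

Now turn your eyes to the top of the climb. Where does the transition state lie? The transition state comes at 43% of the stretch of the path in which the bonds change. Stand at that spot and look at the same four bonds again. 43% into the stretch of the path in which the bonds change, the electronic energy at B3LYP-D3(BJ)/def2-SVP in the gas phase stands at 17.4 kcal/mol above the complex of the two partners; S3-O8 is 2.13 Å long (bond order 0.46), H8-O5 is 1.64 Å long (0.15), O8-H8 is 1.01 Å long (0.71), O8-O4 is 1.85 Å long (0.49).

How high is that climb, then? The saddle point carries a barrier in electronic energy above the complex of the two partners at B3LYP-D3(BJ)/def2-SVP in the gas phase that comes to 17.4 kcal/mol. Beside it stands a barrier in electronic energy above the complex of the two partners at ωB97M-V/def2-TZVP//B3LYP-D3(BJ)/def2-SVP in the gas phase that comes to 24.2 kcal/mol.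

How far have the bond changes come at this spot? Judged by how far the bond changes have come, the transition state is early.

Together or one after the other, then? The path has a single stage. Within that stage, take the two bonds to O8 that involve the sulfur and the other oxygen, and set each beside the bond to hydrogen: along the path S3-O8 changes before O8-H8, and along the path O8-H8 lags behind O8-O4.

Now turn to H8 itself. Along the path H8-O5 and O8-H8 change together. Where on the path does that happen? H8-O5 reaches half of its change at 86% of the stretch of the path in which the bonds change, and O8-H8 reaches half of its change at 86% of that stretch.

And at the product end of the stretch, what do the four bonds look like, and where does the energy stand? 99% into the stretch of the path in which the bonds change, the electronic energy at B3LYP-D3(BJ)/def2-SVP in the gas phase stands at 14.1 kcal/mol below the complex of the two partners; S3-O8 is 1.63 Å long (bond order 1.07), H8-O5 is 1.02 Å long (0.67), O8-H8 is 1.56 Å long (0.19), O8-O4 is 2.32 Å long (0.03).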